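How high is the barrier to joining the two partners of this reaction? The reaction as drawn is `C(C[C:5]1ON=C(c2cc(ccc2)OC(c2ccc(cc2)N/C(=N\[H])N)=O)C1)(=O)O.[CH:2](=[CH2:8])C#N>>c1c(C2C[C@:5]([CH2:8][CH:2]C#N)(CC(=O)O)ON=2)cc(OC(=O)c2ccc(cc2)N/C(=N\[H])N)cc1`. As drawn, the step is an attack of a carbon radical on an alkene that bears an acceptor group.

Begin with the substrate. C5 is drawn as the radical centre, a ring carbon with three neighbours: the ring oxygen, a ring methylene carbon and a side-chain methylene carbon that carries the carboxylic acid group. Across the ring, the carbon of the carbon-nitrogen double bond bears the aryl ester portion of the substrate, and no atom of that portion is bonded to C5. In the acrylonitrile, C8 is the methylene end of the alkene and C2 bears the cyano group.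

One bond forms, C5-C8. The C8-C2 double bond becomes single. In the product, C5 has three carbon neighbours and one oxygen neighbour, and C2 is the radical centre, bonded to the cyano group.

Two questions about geometry come before any energy. How long is the forming bond at the saddle point? And how does the alkene bond compare there with the same bond on either side of the step? For the new bond, the computation returns C5-C8 of length 2.27 Å at the transition state and a C5-C8 distance of 1.55 Å at the path's end. The bond between C8 and C2 shows C8-C2 of length 1.33 Å in the path's first minimum, a C8-C2 distance of 1.36 Å in the transition structure and a C8-C2 distance of 1.49 Å at the end of the path.

Now the energies. A neural network potential named OrbMol v2 supplied both energies and geometries. Here energies are gas-phase free energy (low modes treated after Grimme, at 298 K and 1 atm), counted from the complex of the two partners. The addition of C5 to C8 has a barrier of 6.2 kcal/mol. Where does the step finish? The product side stands at a -17.2 kcal/mol reaction energy from the first minimum to the last. Just one starting conformer and arrangement of the partners was followed. The potential approximates ωB97M-V/def2-TZVPD.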